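On the left of `C=[C:9](C[C:5](N)=[C:2](N)N)[CH:8]=O>>C=[C:9]1C[C@@:5]1(N)[C:2](N)(N)[CH:8]=O`, C5 and C2 are joined by a double bond, with one amino group on C5 and two on C2. C5 also carries a methylene carbon that leads to C9, and C9 holds the formyl carbon C8 and a terminal methylene group through its own double bond. Reading across the arrow as I read any scheme, the formyl group has moved from C9 to C2: C9-C8 breaks and C2-C8 forms. C5-C9 forms in the same step, and C2-C5 drops to a single bond. The product has a three-membered ring of C5, C9 and the methylene carbon from the chain, with the terminal methylene group still double-bonded to C9. At the saddle point the reacting atoms form a ring of four atoms.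

I want two things from the calculation. How high is the barrier, and where does the product lie against the starting material? And how far does each number differ from one level to another?

The saddle point and the minima on both sides were optimised at B3LYP-D3(BJ)/def2-SVP, and every other level here is a single point on those geometries. The level is B3LYP-D3(BJ)/def2-SVP in the gas phase and the energies are given in electronic energy, unless something else is named; a barrier is counted from the minimum at the reactant end of the path. For this step the calculation gives a barrier in electronic energy above the minimum at the reactant end of the path at B3LYP-D3(BJ)/def2-SVP in the gas phase that comes to 54.2 kcal/mol. For the overall change it has a 26.9 kcal/mol reaction energy in electronic energy between the minima at the two ends of the path at B3LYP-D3(BJ)/def2-SVP in the gas phase.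

The first comparison takes the dispersion term away and keeps the basis set. On those geometries the calculation arrives at a barrier in electronic energy above the minimum at the reactant end of the path at B3LYP/def2-SVP//B3LYP-D3(BJ)/def2-SVP in the gas phase that comes to 55.4 kcal/mol. Alongside it stands a 28.1 kcal/mol reaction energy in electronic energy between the minima at the two ends of the path at B3LYP/def2-SVP//B3LYP-D3(BJ)/def2-SVP in the gas phase. At B3LYP-D3(BJ)/def2-SVP, in electronic energy, the D3(BJ) dispersion term lowers the barrier, counted from the minimum at the reactant end of the path, by 1.2 kcal/mol.

Next I change functional and basis set at once. On the same geometries the single points yield a barrier in electronic energy above the minimum at the reactant end of the path at M06-2X/def2-TZVP//B3LYP-D3(BJ)/def2-SVP in the gas phase that comes to 55.8 kcal/mol. Next to that barrier stands a 22.2 kcal/mol reaction energy in electronic energy between the minima at the two ends of the path at M06-2X/def2-TZVP//B3LYP-D3(BJ)/def2-SVP in the gas phase. In electronic energy in the gas phase, the change from B3LYP-D3(BJ)/def2-SVP to M06-2X/def2-TZVP//B3LYP-D3(BJ)/def2-SVP raises the barrier, counted from the minimum at the reactant end of the path, by 1.5 kcal/mol.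

Last comes another functional on that basis set. The single points on those geometries yield a barrier in electronic energy above the minimum at the reactant end of the path at ωB97M-V/def2-TZVP//B3LYP-D3(BJ)/def2-SVP in the gas phase that comes to 55.1 kcal/mol. With it goes a 22.8 kcal/mol reaction energy in electronic energy between the minima at the two ends of the path at ωB97M-V/def2-TZVP//B3LYP-D3(BJ)/def2-SVP in the gas phase. In electronic energy in the gas phase, the change from B3LYP-D3(BJ)/def2-SVP to ωB97M-V/def2-TZVP//B3LYP-D3(BJ)/def2-SVP moves the barrier, counted from the minimum at the reactant end of the path, by 0.9 kcal/mol, which counts as about the same.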